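Two bonds have to break in `CC(=O)c1ccc([C:6]2=[CH:5][C:4](=[O:8])[C:7](=[O:2])[N:9]2C)cc1>>CC(=O)c1ccc(/[C:6]([CH:5]=[C:4]=[O:8])=[N:9]\C)cc1.[C-:7]#[O+:2]`: N9-C7 and C7-C4, the two ring bonds of C7. As drawn, from left to right, this step is a loss of carbon monoxide from a pyrrole-2,3-dione to an imidoylketene.

What do the drawn structures ask of the atoms that stay? The reactant has a ring of five atoms: N9, C6, C5, C4 and C7. C7 carries O2, C4 carries O8, C6 carries the benzene ring with its acetyl group, and N9 carries the methyl group. C7 leaves with O2 as carbon monoxide, and the ring is open. In the chain that stays, N9-C6 rises to a double bond, C5-C6 drops to a single bond and C4-C5 rises to a double bond, while in the carbon monoxide C7-O2 rises to a triple bond. C4 ends up joined to C5 and to O8 by two double bonds, and C6 holds the imine carbon of the product.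

Where do the structures of this path come from? The saddle point and the minima on both sides were optimised at B3LYP-D3(BJ)/def2-SVP in gas phase, and each of the other levels here is a single point on those geometries. That leaves two questions open. How high is the barrier at each level? And how far apart are the levels on this one saddle point?

What follows is electronic energy at B3LYP-D3(BJ)/def2-SVP in the gas phase wherever nothing else is named, with each barrier counted from the reactant at its lowest located minimum. The geometry's own level gives the step a barrier of 45.2 kcal/mol in electronic energy above the reactant at its lowest located minimum at B3LYP-D3(BJ)/def2-SVP in the gas phase. Another functional on the same basis set gives a barrier of 52.8 kcal/mol in electronic energy above the reactant at its lowest located minimum at PBE0-D3(BJ)/def2-SVP//B3LYP-D3(BJ)/def2-SVP in the gas phase. A single point with a different functional and a different basis set gives a barrier of 46.5 kcal/mol in electronic energy above the reactant at its lowest located minimum at ωB97X-D/6-311+G(d,p)//B3LYP-D3(BJ)/def2-SVP in the gas phase.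

What separates the two sides of the step, the imidoylketene and carbon monoxide on one and the ring on the other? The geometry's own level has a reaction energy of 41.3 kcal/mol in electronic energy between the separate, relaxed molecules of the two sides at B3LYP-D3(BJ)/def2-SVP in the gas phase. The second level has a reaction energy of 50.1 kcal/mol in electronic energy between the separate, relaxed molecules of the two sides at PBE0-D3(BJ)/def2-SVP//B3LYP-D3(BJ)/def2-SVP in the gas phase. The third has a reaction energy of 34.9 kcal/mol in electronic energy between the separate, relaxed molecules of the two sides at ωB97X-D/6-311+G(d,p)//B3LYP-D3(BJ)/def2-SVP in the gas phase.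

How large is the shift in the barrier at each single point? Take the level on the same basis set to begin with: set against B3LYP-D3(BJ)/def2-SVP, PBE0-D3(BJ)/def2-SVP//B3LYP-D3(BJ)/def2-SVP raises the barrier, counted from the reactant at its lowest located minimum, by 7.6 kcal/mol, both in electronic energy in the gas phase. Then the level with the other basis set: set against B3LYP-D3(BJ)/def2-SVP, ωB97X-D/6-311+G(d,p)//B3LYP-D3(BJ)/def2-SVP raises the barrier, counted from the reactant at its lowest located minimum, by 1.3 kcal/mol, both in electronic energy in the gas phase.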